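How high is the barrier for this step? The drawing sets it out: `[Pd+:2]([c:5]1c(c(O)c(NC(N[C@H]2CCC=C2C(F)(F)F)=O)cc1)S(C(C)C)(=O)=O)(<-[P:6](C(C)C)(C(C)C)C(C)C)<-[OH:1][B-:4]1(OCCO1)[c:3]1ccc(F)cc1>>[Pd:2](<-[OH:1][B:4]1OCCO1)([c:5]1ccc(c(O)c1S(C(C)C)(=O)=O)NC(=O)N[C@@H]1C(C(F)(F)F)=CCC1)(<-[P:6](C(C)C)(C(C)C)C(C)C)[c:3]1ccc(cc1)F`. The drawing shows a transmetalation from boron to palladium. On the left of the arrow, Pd2 holds the aryl carbon C5, the phosphorus P6 and the oxygen O1. The neural network potential OrbMol v2 gave the coordinates and energies. The ring at C5 is a benzene ring with an isopropylsulfonyl group next to C5, a hydroxyl group beside that sulfonyl group, and a urea nitrogen beside the hydroxyl group. The urea leads on to a cyclopentene ring that bears a trifluoromethyl group on an alkene carbon. O1 is a hydroxyl oxygen bonded to B4, and B4 also holds the oxygens of a ring built from ethylene glycol, together with C3 of a para-fluorophenyl ring. That fluorophenyl ring is the group that moves. Pd2-C3 forms and C3-B4 breaks. The phosphine is triisopropylphosphine, bound through P6. Only this step of the coupling was computed, starting from the bound boronate. The urea, the sulfonyl group and the cyclopentene ring stay intact across the arrow, and on the right O1 remains on Pd2 while B4 keeps its glycol ring.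

The drawing leaves the geometry and the energies open. How far does C3 stand from Pd2 at each point, and how far does C3-B4 stretch on the way up? Which atoms face each other around Pd2 at the top of the barrier? What does the climb cost, and where does the step end? At the start C3 is bound to B4 and already reaches the fourth site on Pd2. At the top of the barrier Pd2-C3 stands at 2.16 Å; it is 2.56 Å in the starting form and 2.04 Å in the final form. C3-B4 moves from 1.63 Å in the starting form to 1.98 Å at the top of the barrier. The angle Pd2-C3-B4 is 79° in the starting form and 74° at the top of the barrier. Pd2-O1 goes from 2.12 Å in the starting form to 2.15 Å at the top of the barrier. Pd2-C5 moves from 2.00 Å in the starting form to 2.00 Å at the top of the barrier and to 1.99 Å in the final form. Around Pd2, C3 faces P6 and O1 faces C5 at the top of the barrier. At the top of the barrier Pd2-P6 reads 2.32 Å; it is 2.26 Å in the starting form and 2.38 Å in the final form. The potential was built to copy ωB97M-V with def2-TZVPD. The angle P6-Pd2-C3 is 170° at the top of the barrier and 176° in the final form. Gas-phase electronic energy is meant, measured from the first minimum. The step requires a climb of 7.2 kcal/mol to the saddle point. The path was followed from a single initial conformer. The same saddle point presents a barrier of 13.0 kcal/mol for the way back. The step ends 5.8 kcal/mol below its start.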